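`CS[C:7](=[S:6])[O:5][c:8]1ccccc1COC(C)=O>>CS[C:7]([S:6][c:8]1ccccc1COC(C)=O)=[O:5]`

`CS[C:7](=[S:6])[O:5][c:8]1ccccc1-c1ccc(Br)cc1>>CS[C:7]([S:6][c:8]1ccccc1-c1ccc(Br)cc1)=[O:5]`

The two reactions shown share their class: either one, taken from left to right as drawn, is a 1,3 shift of an aryl group from oxygen to sulfur in O-aryl thiono compounds.

The part that reacts is the same in the acetoxymethyl member and the 4-bromophenyl member: a benzene ring with C8 as the ring carbon that carries the chain, and a carbon C7 that holds a methylthio group on both sides of the arrow. On the left-hand side of each reaction stands the O-aryl thiono compound: C8 is bonded to O5, O5 to C7, and C7 carries S6 through a double bond. On the right-hand side stands an isomer with the same atoms joined differently: C8 is bonded to S6, S6 to C7, and C7 carries O5 through a double bond. Reading the two sides as a bench chemist reads a drawing, the right-hand side has C8-S6, which the left-hand side lacks, and C8-O5 is gone. Inside the chain, O5-C7 rises to a double bond and C7-S6 drops to a single bond.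

The one change between the members is the group on the ring carbon next to C8. In the acetoxymethyl member, that carbon bears a methylene linked through oxygen to an acetyl group. In the 4-bromophenyl member, it bears a second benzene ring, joined directly, with bromine at the position opposite the joint. On each side of the arrow the group stands next to C8, with C8 between it and the chain that holds O5, S6 and C7.

The same structures, those optimised in the gas phase, are used in both media; neither the kind of energy nor the level changes: each number is an electronic reaction energy at B3LYP-D3(BJ)/def2-SVP; one definition serves both members: right-hand side less left-hand side, taken between the reactant and the product, each at its lowest located minimum; a difference of 1.0 kcal/mol or less is too close to call; above that, the lower reaction energy is the more negative or less positive one.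

In the gas phase, -11.6 kcal/mol is computed as the reaction energy of the acetoxymethyl member, -12.8 kcal/mol as that of the 4-bromophenyl member: the 4-bromophenyl member is lower in reaction energy by 1.2 kcal/mol.

In a conductor-like polarizable continuum model of toluene the acetoxymethyl member shows a reaction energy of -11.8 kcal/mol, the 4-bromophenyl member one of -12.3 kcal/mol; neither is named as the lower, since 0.5 kcal/mol is too close to call.

The difference, the 4-bromophenyl member's reaction energy less the acetoxymethyl member's, is what a formal exchange would cost or give: the 4-bromophenyl member's reaction forwards together with the acetoxymethyl member's backwards.

As the medium changes, the acetoxymethyl member's reaction energy shifts by -0.2 kcal/mol, the 4-bromophenyl member's by +0.5 kcal/mol: the difference goes from -1.2 kcal/mol to -0.5 kcal/mol, a change of 0.7 kcal/mol.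

For this class the count runs over 160 pairs, which draw on 145 reactions: this change of medium shifts a reaction energy by 0.3 kcal/mol and the difference within a pair by 0.1 kcal/mol, median sizes; in eight pairs out of ten the difference changes by at most 0.3 kcal/mol; 60 pairs can be ranked in the gas phase, and in the conductor-like model of toluene the ranking is unchanged in 53, reversed in none and lost, as too close, in 7; this pair is one of the pairs counted for the class.

In the case of one more pair from this class, the difference in the gas phase serves as the estimate in the conductor-like model of toluene, to within 0.3 kcal/mol eight times out of ten; in 53 of the 60 ranked pairs the lower member stays the same; single reaction energies are shifted at least twice as much, 0.3 kcal/mol against 0.1 kcal/mol in the median; whether the continuum model is right in itself, these counts do not say.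

In this pair the difference changes by 0.7 kcal/mol, outside the rule's 0.3 kcal/mol; in the gas phase the lower reaction energy belongs to the 4-bromophenyl member; in the conductor-like model of toluene the call is too close.

How often such an estimate holds was counted on some computed cases of the class; for further cases it may hold less often.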